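Which bonds have to be made and which broken in `O=c1o[cH:1][cH:3][cH:9][cH:5]1.O=C1C[C:8](=[CH2:7])C(=O)O1>>O=C1C[C@@:8]2(C(=O)O1)[C@H:5]1C(=O)O[C@H:1]([CH:3]=[CH:9]1)[CH2:7]2`? The step drawn here, read from left to right, is a Diels-Alder reaction of a 2-pyrone with an alkene.

C5-C8 and C1-C7 are the two bonds that form, each joining a carbon of one molecule to a carbon of the other. Nothing is cut off either molecule: as drawn, the step breaks no bond outright, and every atom of both starting molecules stays in the product.

What happens to the bonds that stay? C9-C3 rises to a double bond. C5-C9 drops to a single bond. C3-C1 drops to a single bond. C8-C7 drops to a single bond.

What is the first molecule? `O=c1o[cH:1][cH:3][cH:9][cH:5]1` is a six-membered lactone ring. Its ring oxygen is bonded to the carbonyl carbon on one side and to C1 on the other. The carbonyl carbon is bonded to C5. Between these two ends run C3 and C9, and the chain C1, C3, C9, C5 carries one hydrogen on each carbon, with double bonds drawn between C1 and C3 and between C9 and C5.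

What is the second molecule? `O=C1C[C:8](=[CH2:7])C(=O)O1` is a five-membered cyclic anhydride, with two carbonyl carbons joined through the ring oxygen. C8 is a ring carbon with no hydrogen. It is bonded directly to one carbonyl carbon and to a ring methylene group, and that methylene group leads to the other carbonyl carbon. C7 stands outside the ring as a methylene end, double-bonded to C8.

What sits at the atoms that meet? C5 carries a hydrogen and has the lactone carbonyl carbon as its neighbour. C8 has an anhydride carbonyl carbon as its neighbour. The bond C5-C8 therefore joins two carbons that each stand next to a carbonyl group. C1 carries a hydrogen and the ring oxygen, while C7 carries two hydrogens, and the bond C1-C7 joins these two.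

What comes out? In `O=C1C[C@@:8]2(C(=O)O1)[C@H:5]1C(=O)O[C@H:1]([CH:3]=[CH:9]1)[CH2:7]2`, C8 is a spiro carbon bonded to four carbons, and the anhydride ring stays whole on it. C7 is now a methylene group between C1 and C8. The lactone group bridges C5 and C1, and the remaining carbon-carbon double bond lies between C3 and C9.

Energies are electronic, at B3LYP-D3(BJ)/def2-SVP in the gas phase, counted from the complex of the two partners; how far a bond has come means the share made of its change in Wiberg bond order between the path's two ends. The step has a barrier of 21.7 kcal/mol and a reaction energy of -13.0 kcal/mol. The saddle point has C5-C8 at 2.53 Å (bond order 0.24) and C1-C7 at 1.97 Å (bond order 0.51).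

39%: so far, on the mean, the two forming bonds have come at the saddle point; over 32 steps of the class, computed alike, the median is 40%, and the middle eight tenths run from 37% to 42%: this step lies inside that span. These steps split at their median reaction energy, -13.6 kcal/mol: the more downhill half has its saddle points at a median of 40%, the other half at 42%: in this class the bonds have come less far at the saddle points of the more downhill steps; this step is of the less downhill half. Over 116 classes computed alike the classes' saddle points lie at a median of 27% in the most downhill third of the classes, by their median reaction energies (-107.7 kcal/mol to -31.9 kcal/mol), of 40% in the middle third and of 51% in the third at the uphill end (-6.0 kcal/mol to +37.8 kcal/mol); this step's class, at -13.6 kcal/mol, stands in the middle third; for related steps textbooks know this direction, the more downhill the earlier the saddle point, as the Hammond postulate. A next step of this step's class has 3 points to allow for around the class's median: eight of ten or more of its steps keep within that; less far the more downhill that next step is. On the same geometries the more reliable ωB97M-V/def2-TZVP gives this step a reaction energy of -20.2 kcal/mol. At ωB97M-V/def2-TZVP the median reaction energy for this step's class would be about -21 kcal/mol in place of -13.6 kcal/mol.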